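Let me read the structures before anything else. The reactant is `C=[C:5](N)/[C:8](=[CH:3]/C)[NH2:9]`. C5 carries an amino group and a terminal methylene group, and it is bonded to C8. C8 carries the amino nitrogen N9 and is drawn with a double bond to C3. C3 holds a hydrogen and a methyl group. The product is `C=[C:5](N)[CH:3](C)[C-:8]=[NH2+:9]`. There C5 sits on C3, and C8 has a formal negative charge next to a formally positive N9.

Now the bonds. C5-C3 forms. C8-C5 breaks. C8-C3 drops to a single bond. C8-N9 rises to a double bond. So the aminovinyl group moves from one carbon to its neighbour. C5, C8 and C3 are the reacting atoms, and they make a ring of three atoms at the transition state.

What would one expect from this alone? The forecaster pictured C5 bridging the C8-C3 bond, bound partly to both carbons. It reasoned that a neutral diene would be turned into a charge-separated species with no medium to help. The forecaster concluded that the product should lie high above the reactant, so the transition state should look like the product and come late. The forecaster expected the new contact to build up while the old bond was still largely whole, and it expected the old bond to give way only once the bridge stood. That would make a path of two stages, bridging and then cleavage. The forecaster argued that separating charge should be costly, so the barrier should be very high.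

Now I walk the path. I need conventions, and I fix them now: unless something else is named, an energy here is an electronic energy at B3LYP-D3(BJ)/def2-SVP in the gas phase, and a barrier is counted from the minimum at the reactant end of the path. Also, bond orders are Wiberg bond orders in the IAO basis.

I start at the reactant end and look at the two bonds to C5. The calculation gives a clear snapshot: 4% into the stretch of the path in which the bonds change, the electronic energy at B3LYP-D3(BJ)/def2-SVP in the gas phase stands at 47.7 kcal/mol above the minimum at the reactant end of the path; C5-C3 is 2.18 Å long (bond order 0.08), C8-C5 is 1.53 Å long (0.96).

Next I want the top. Where does it sit? According to the calculation, the transition state lies at 50% of the stretch of the path in which the bonds change. On its position, the blind forecast that the transition state would be late does not hold: judged by how far the bond changes have come, the transition state is central.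

How high is it? The calculation gives a barrier of 70.9 kcal/mol in electronic energy above the minimum at the reactant end of the path at B3LYP-D3(BJ)/def2-SVP in the gas phase. On the same geometries the second method gives a barrier of 69.8 kcal/mol in electronic energy above the minimum at the reactant end of the path at ωB97M-V/def2-TZVP//B3LYP-D3(BJ)/def2-SVP in the gas phase. On the height: the blind forecast of 55.0 kcal/mol for the barrier in electronic energy above the minimum at the reactant end of the path at B3LYP-D3(BJ)/def2-SVP in the gas phase came out 15.9 kcal/mol too low.

Now the question of sequence. I look at how far each bond to C5 has come. The calculation finds that C5-C3 is half changed at 46% of the stretch of the path in which the bonds change, and that C8-C5 is half changed at 56% of that stretch. At the top, C5-C3 is further along than C8-C5 at the transition state. On the sequence: the blind forecast that C5-C3 would change before C8-C5 along the path has the numbers leaning in its favour: they put C5-C3 ahead, though not by enough on every measure for a firm call.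

What about the shape of the path as a whole? Here the forecast that the path would run in two stages does not hold: the path has a single stage.

I finish at the product end and look at the same two bonds again, where the calculation shows that 99% into the stretch of the path in which the bonds change, the electronic energy at B3LYP-D3(BJ)/def2-SVP in the gas phase stands at 46.7 kcal/mol above the minimum at the reactant end of the path; C5-C3 is 1.54 Å long (bond order 0.93), C8-C5 is 2.21 Å long (0.08).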